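`CC/[C:4](=[CH:6]/[CH:5]=[N:3]/C)[O:7][SiH:1](C)C`

Bonds to deal with: N3-Si1 has to form and O7-Si1 has to break, in `CC/[C:4](=[CH:6]/[CH:5]=[N:3]/C)[O:7][SiH:1](C)C>>CC[C:4](/[CH:6]=[CH:5]\[N:3](C)[SiH:1](C)C)=[O:7]`. As drawn, from left to right, this step is a 1,5-shift of a silyl group from oxygen to nitrogen. The reactant is one open chain, a silyl enol ether joined to an imine. O7 sits on C4, C4 carries a double bond to C6, C6 is singly bonded to C5, and C5 carries a double bond to N3, which makes five atoms in the chain from O7 to N3. Silicon starts on O7, and Si1 bears one hydrogen and two methyl groups. C4 also carries an ethyl group, C6 and C5 carry one hydrogen each, and N3 carries a methyl group. In the product, C4-O7 rises to a double bond, and O7 now bears C4 alone as a ketone oxygen. C6-C4 drops to a single bond, C5-C6 rises to a double bond, and N3-C5 drops to a single bond. N3 now bears Si1, its methyl group and C5, all through single bonds, which makes the product a silylated enamine carrying a ketone. Counted from the reactant at its lowest located minimum: electronic energies, gas phase, geometries from B3LYP-D3(BJ)/def2-SVP throughout. The barrier of this step: 2.5 kcal/mol at B3LYP/def2-SVP; 2.8 kcal/mol at B3LYP-D3(BJ)/def2-SVP; the move, +0.3 kcal/mol. In its class the 38 steps computed alike have a median move of -1.7 kcal/mol; the middle eight tenths reach from -4.1 kcal/mol to -1.0 kcal/mol: this step lies over the upper end of that span. The class's median move, -1.7 kcal/mol, is smaller than the allowance, so it is the allowance that counts; take what B3LYP/def2-SVP gives for the barrier of a next step computed alike, add the class's median, and the result estimates the B3LYP-D3(BJ)/def2-SVP barrier within an allowance of 2.4 kcal/mol: eight of ten or more of the steps counted came within the allowance. The bare distance between this step's two barriers is 0.3 kcal/mol; with the median added the sum reads 0.8 kcal/mol and misses by 2.0 kcal/mol: within the allowance; here the barrier at B3LYP/def2-SVP taken as it is lies nearer than the sum; the allowance is the longer of the span's two sides from the median, so a step beyond the end nearer the median can still lie within the allowance. The 38 steps counted do not include this step.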